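In `[BH3-:6][NH3+:4].FC(F)[C:7](c1ccncc1)=[O:1]>>[BH2:6][NH2:4].FC(F)[C@@H:7](c1ccncc1)[OH:1]` the bonds to be made are H4-O1 and H6-C7, and the bonds to be broken are H4-N4 and B6-H6. As drawn, from left to right, this step is a transfer of two hydrogens from an amine borane to a carbonyl group. The amine borane on the left is ammonia borane, `[BH3-:6][NH3+:4]`, drawn with a formal negative charge on B6 and a formal positive charge on N4. H6 is one of the three hydrogens on B6, and H4 is one of the three hydrogens on N4. Beside it stands the ketone `[O:1]=[C:7](c1ccncc1)C(F)F`, whose carbonyl carbon C7 bears a difluoromethyl group and a pyridine ring, joined at the ring carbon opposite the ring nitrogen. The carbonyl oxygen is O1. On the right stand aminoborane, `[BH2:6][NH2:4]`, drawn with neither formal charge, and the alcohol `[OH:1][C@H:7](c1ccncc1)C(F)F`. B6 has parted with H6 and N4 with H4, and each of the two atoms holds two hydrogens in aminoborane. The former H6 is now bonded to C7, and H4 is the hydroxyl hydrogen on O1. C7-O1 drops to a single bond. C7 has three neighbours in the ketone and four different ones in the alcohol, which is drawn with one configuration at this new stereocentre. In this class two molecules become two others; each reaction energy is the difference between the separate, relaxed molecules of the two sides: what the product side has, less what the reactant side has; everything here is at B3LYP-D3(BJ)/def2-SVP in the gas phase, the geometries and harmonic frequencies too; free energies are for ideal gases at 298.15 K, each species at 1 atm. The electronic reaction energy of this step, -24.5 kcal/mol, becomes -22.9 kcal/mol in free energy: the correction amounts to +1.6 kcal/mol. By itself the entropy term is +0.6 kcal/mol: no molecule is gained or lost, so little free motion is traded for vibration or back; beside the entropy term stands +1.0 kcal/mol of zero-point energy and thermal enthalpy. Across all classes, over 2,071 computed steps in which two molecules become two others (none larger than 23 non-hydrogen atoms), the median of the corrections is +1.9 kcal/mol and four in five fall between +0.1 kcal/mol and +3.7 kcal/mol; so a step of no known class is estimated by its electronic reaction energy plus 1.9 kcal/mol, with 1.8 kcal/mol as the margin. A step run backwards has the opposite correction, though, so that estimate holds only for steps like those counted. +2.2 kcal/mol is the median correction of 296 counted steps of this one class; four in five of them lie from +1.1 kcal/mol to +2.9 kcal/mol; this step lies inside that range. The class's rule gives a further step's reaction energy in free energy as its electronic reaction energy plus 2.2 kcal/mol, give or take 1.1 kcal/mol, as far as that range reaches from the median; both margins are on the correction between the two kinds of energy, neither on the level's own error. Worked on this step, the rule by the count of molecules gives -22.6 kcal/mol; computed: -22.9 kcal/mol; 0.3 kcal/mol apart, inside the count's margin of 1.8 kcal/mol. The class's rule on this step: -24.5 kcal/mol plus 2.2 kcal/mol gives -22.3 kcal/mol, 0.6 kcal/mol from the computed -22.9 kcal/mol, inside the class's margin of 1.1 kcal/mol; on this step the rule by the count of molecules is the closer of the two.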